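`CCC/[CH:2]=[S+:5]/[O-:6].CC(=O)[C:1]#[CH:7]`

What happens when the carbon-sulfur-oxygen chain of this small molecule meets an alkyne that carries an acetyl group, and how high is the barrier?

Start with the ring of five reacting atoms at the saddle point: C2, S5, O6, C7 and C1. Every bond that changes lies in that ring. The reaction as drawn is `CCC/[CH:2]=[S+:5]/[O-:6].CC(=O)[C:1]#[CH:7]>>CCC[C@@H:2]1[S:5][O:6][CH:7]=[C:1]1C(C)=O`.

Take the left-hand partner, `CCC/[CH:2]=[S+:5]/[O-:6]`. C2 carries a propyl chain and one hydrogen and is double-bonded to S5. S5 bears a formal positive charge and is singly bonded to O6, which bears a formal negative charge. So the chain C2, S5, O6 is three atoms long, with one end at carbon and the other at oxygen.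

The other partner, `CC(=O)[C:1]#[CH:7]`, has a triple bond between C1 and C7. C7 is the terminal carbon and carries one hydrogen, and C1 carries the acetyl group.

Now join the ends. The chain offers C2 and O6, the alkyne offers C1 and C7, and there are two ways of pairing them. The drawing takes the pairing in which C2 meets C1, the carbon with the acetyl group, and O6 meets C7, the carbon with the hydrogen. So C2-C1 forms and O6-C7 forms, and these two new bonds close a ring. C2-S5 drops to a single bond, and C1-C7 goes from triple to double.

The product, `CCC[C@@H:2]1[S:5][O:6][CH:7]=[C:1]1C(C)=O`, is a five-membered ring of C2, S5, O6, C7 and C1. S5 now has two single bonds, one to C2 and one to O6, and neither S5 nor O6 bears a formal charge. The double bond of the ring lies between C7 and C1, with the acetyl group still on C1. C2 keeps its propyl chain and its hydrogen and is now a stereocentre, drawn in one configuration. Nothing leaves: every atom of both partners stands in the product.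

How high is the pass to that ring?

No structure was relaxed in a solvent: each number there rests on single points at the gas-phase geometries and is set against the gas phase; energies are electronic, at B3LYP-D3(BJ)/def2-SVP, the barrier counted from the complex of the two partners; 0.5 kcal/mol or less counts as about the same.

The calculation gives this ring closure a barrier of 14.5 kcal/mol in the gas phase.

For acetonitrile, the conductor-like model lowers the barrier by 0.7 kcal/mol; SMD lowers it by 0.9 kcal/mol.

For toluene, the conductor-like model lowers the barrier by 0.4 kcal/mol; SMD lowers it by 0.3 kcal/mol: both count as about the same as in the gas phase.

In the conductor-like model the barrier comes out about the same in acetonitrile and in toluene: 0.3 kcal/mol apart.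

Charges are IAO charges.

The labelled atoms are C2, S5 and O6 of the one partner and C1 and C7 of the other, and at them C2-C1 and O6-C7 form, C2-S5 drops to a single bond and C1-C7 goes from triple to double.

At the transition state the labelled atoms bear 0.47 e less charge, signs aside, than at the reactant end of the path.

Take 100 steps computed alike whose labelled atoms bear over 0.10 e less charge, signs aside, at the transition state: acetonitrile in the conductor-like model lowers the barrier in 31 of them, leaves it about the same in 36 and raises it in 33; this step is among the 31 with the lower barrier; in SMD acetonitrile lowers this step's barrier. Oxidised sulfur needs a larger basis than def2-SVP. B3LYP-D3(BJ)/def2-SVP puts this step's gas-phase barrier too low: on the same geometries ωB97M-V/def2-TZVP gives 21.8 kcal/mol.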